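The ring of atoms in which the bonds change at the saddle point of `N[C:6](O)=[O:4].C[C:7](C)=[CH2:3]>>C[C:7]1(C)[O:4][C@:6](N)(O)[CH2:3]1` has four atoms, in the order C3, C6, O4 and C7. A class here gathers steps in which the same bonds change; in this step a carbon-carbon bond forms, a carbon-oxygen bond forms, a carbon-carbon double bond becomes a single bond and a carbon-oxygen double bond becomes a single bond; its fellow members are steps that start from two molecules, from a public data set, recomputed here. Membership goes by the changing bonds and by which of them share an atom, not by what else the molecules bear; the largest member has 10 non-hydrogen atoms.

Carbamic acid, `N[C:6](=[O:4])O`, carries three groups on C6: an amino group, a hydroxyl group and the doubly bonded O4, which has C6 as its sole neighbour. Isobutene, `[CH2:3]=[C:7](C)C`, is an alkene with a double bond between its methylene end C3 and C7. C3 carries two hydrogens, and its sole neighbour among the heavier atoms is C7. C7 carries two methyl groups and no hydrogen. Two atoms of each molecule belong to the ring: C6 and O4 of the acid, C3 and C7 of the alkene. Two bonds form. C3-C6 forms between the methylene end and the acid carbon, and C7-O4 forms between the methyl-bearing carbon and the acid oxygen. C7-C3 drops to a single bond, and C6-O4 drops to a single bond. The product, `C[C:7]1(C)[CH2:3][C@@:6](N)(O)[O:4]1`, holds a new four-membered ring of three carbons and one oxygen. In it, C6 bears the amino group, the hydroxyl group, O4 and C3, and it is drawn as a stereocentre; C7 bears its two methyl groups, O4 and C3.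

The two barriers told here count from the separated molecules; in this class two molecules meet at the saddle point; all at B3LYP-D3(BJ)/def2-SVP, geometries and harmonic frequencies too, as ideal gases at 298.15 K and 1 atm each. A Gibbs free energy of activation adds to the electronic barrier the changes in zero-point energy, thermal enthalpy and, times minus the temperature, entropy. The electronic barrier of this step, 57.0 kcal/mol, becomes 70.2 kcal/mol in free energy: the correction amounts to +13.2 kcal/mol. Taken alone the entropy term amounts to +13.7 kcal/mol; joining two freely moving molecules into one unit at the saddle point trades translation and rotation for vibration. Counted over 181 of the class's steps, the correction has a median of +13.7 kcal/mol; the middle four fifths reach from +12.1 kcal/mol to +15.3 kcal/mol; the step told here lies inside that range. For a further step of the class: its electronic barrier plus 13.7 kcal/mol, margin 1.6 kcal/mol: enough in at least four of five counted steps. 57.0 kcal/mol plus 13.7 kcal/mol makes 70.7 kcal/mol; computed: 70.2 kcal/mol; the gap, 0.5 kcal/mol, lies inside the margin.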